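To be made in `[CH:4]#[N+:6][CH2-:2].CCS[CH:7]=[CH2:9]>>CCS[C@@H:7]1[CH2:2][N:6]=[CH:4][CH2:9]1` are two bonds, C4-C9 and C2-C7. As drawn, from left to right, this step is a 1,3-dipolar cycloaddition of a nitrile ylide to an alkene. In the ylide `[CH:4]#[N+:6][CH2-:2]`, C4 bears one hydrogen and is triple-bonded to N6, which carries the formal positive charge; C2, a methylene carbon on N6, carries the formal negative charge. The alkene `[CH2:9]=[CH:7]SCC` has an ethylthio group on C7, and C9 is its methylene end. On the product side stands one neutral molecule, `CCS[C@H:7]1[CH2:9][CH:4]=[N:6][CH2:2]1`, a five-membered ring of four carbons and one nitrogen. In this ring C9-C7 drops to a single bond, and the triple bond of the ylide appears as a carbon-nitrogen double bond between C4 and N6. No bond of the two reactants is gone outright. C7 bears the ethylthio group and one hydrogen, and it is a stereocentre as drawn. The two levels differ in how the energy is computed, not in the structures: the geometries are those of B3LYP-D3(BJ)/def2-SVP; reaction energies are differences between the separate, relaxed molecules of the two sides; electronic energies in the gas phase are used throughout. At B3LYP-D3(BJ)/def2-SVP this step's reaction energy is -69.7 kcal/mol; at B3LYP-D3(BJ)/def2-TZVP it is -65.1 kcal/mol, a shift of +4.6 kcal/mol. For this class (262 counted steps), shifts run from +4.1 kcal/mol to +5.8 kcal/mol in eight cases of ten, with a median of +4.9 kcal/mol; this step, one of those counted, lies inside that span. For a further step in this class, add 4.9 kcal/mol to the value at B3LYP-D3(BJ)/def2-SVP, and the result estimates that step's reaction energy at B3LYP-D3(BJ)/def2-TZVP; 0.9 kcal/mol is the margin, that span's farthest reach from its median; that margin is on the change of level alone. For this step the rule yields -69.7 kcal/mol plus 4.9 kcal/mol, that is -64.8 kcal/mol, against -65.1 kcal/mol at B3LYP-D3(BJ)/def2-TZVP; the difference, 0.3 kcal/mol, is inside the margin. On the same geometries the more reliable ωB97M-V/def2-TZVP gives this step a reaction energy of -75.8 kcal/mol.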